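The forecaster thought at once of a ring closing on seeing this drawing: `FC(F)(F)Oc1cc[c:2]([N:7]=[N+:3]=[N-:9])[n:8]n1>>FC(F)(F)Oc1cc[c:2]2[n:7][n:3][n:9][n:8]2n1`.

The step drawn here, read from left to right, is an azide-tetrazole ring closure.

What do the structures themselves show? The six-membered ring carries two neighbouring nitrogens, and N8 is the one bonded to C2. C2 bears the azide through N7, N3 stands in the middle of that chain, and N9 is its terminal atom. The trifluoromethoxy group stands on the carbon next to the second ring nitrogen. As drawn, N8-N9 forms and no bond breaks. A five-membered ring closes, made of C2, N7, N3, N9 and N8.

Which atom would do what? The forecaster reasoned that the lone pair on N8 should serve as the nucleophilic partner and that the azide terminus N9 should be the electrophilic one.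

How high should the climb be? The forecaster argued that the trifluoromethoxy group should drain density from the ring and from the lone pair on N8. A poorer nucleophile would raise the barrier somewhat. The forecaster thought an electron-poor ring would push the same way. The forecaster concluded that the value should be nudged upward from what ring-chain closures usually need.

What should the transition state look like? The forecaster expected the N8-N9 contact to be shortened from its length in the reactant. It reasoned that the distance should still stay well above the final bond length. The forecaster concluded that such a structure should be central in character.

The calculation comes next. The level is ωB97M-V/def2-TZVP//B3LYP-D3(BJ)/def2-SVP in the gas phase and the energies are given in free energy (low modes after Grimme, 1 atm), unless something else is named; a barrier is counted from the reactant at its lowest located minimum.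

Does a continuum around the molecule matter to the barrier? Acetonitrile comes first: going from the gas phase to a conductor-like polarizable continuum model of acetonitrile at B3LYP-D3(BJ)/def2-SVP, in electronic energy, moves the barrier, counted from the reactant at its lowest located minimum, by 0.1 kcal/mol, which counts as about the same. Then, going from the gas phase to the SMD (solvation model based on density) continuum model of acetonitrile at B3LYP-D3(BJ)/def2-SVP, in electronic energy, moves the barrier, counted from the reactant at its lowest located minimum, by 0.6 kcal/mol, which counts as about the same. Toluene comes next: going from the gas phase to a conductor-like polarizable continuum model of toluene at B3LYP-D3(BJ)/def2-SVP, in electronic energy, moves the barrier, counted from the reactant at its lowest located minimum, by 0.0 kcal/mol, which counts as about the same. Then, going from the gas phase to the SMD (solvation model based on density) continuum model of toluene at B3LYP-D3(BJ)/def2-SVP, in electronic energy, moves the barrier, counted from the reactant at its lowest located minimum, by 0.5 kcal/mol, which counts as about the same.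

The height itself is the next question. Keeping the structures of the saddle point and of the minima on both sides as B3LYP-D3(BJ)/def2-SVP gave them, the barrier in free energy (low modes after Grimme, 1 atm) above the reactant at its lowest located minimum in the gas phase is 19.6 kcal/mol at B3LYP-D3(BJ)/def2-SVP, 23.3 kcal/mol at M06-2X/def2-TZVP, 19.9 kcal/mol at PBE0-D3(BJ)/def2-SVP, 19.7 kcal/mol at PBE0-D3(BJ)/def2-TZVP and 19.8 kcal/mol at ωB97M-V/def2-TZVP. The blind forecast of 23.0 kcal/mol for the barrier in free energy (low modes after Grimme, 1 atm) above the reactant at its lowest located minimum at ωB97M-V/def2-TZVP//B3LYP-D3(BJ)/def2-SVP in the gas phase came out 3.2 kcal/mol too high.

Where does the step end in energy? The closure comes with a reaction energy of -6.8 kcal/mol in free energy (low modes after Grimme, 1 atm) between the separate, relaxed molecules of the two sides at ωB97M-V/def2-TZVP//B3LYP-D3(BJ)/def2-SVP in the gas phase.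

How long is the new bond at the top of the climb? The optimised structure has N8-N9 at 2.05 Å at the transition state. The forecast of 2.02 Å for N8-N9 came out 0.03 Å too short, which counts as a hit. The finished tetrazole ring has N8-N9 at 1.34 Å at the product end of the path.

What happens to the electrons on the way there? The bond orders are of Wiberg's kind, in the IAO basis and the charges are IAO charges, at B3LYP-D3(BJ)/def2-SVP. The ring nitrogen has N8 with a charge of -0.19 e at the reactant end of the path and then N8 with a charge of -0.10 e at the transition state. The azide terminus has N9 with a charge of -0.11 e at the reactant end of the path and then N9 with a charge of -0.04 e at the transition state.

How far have the bonds come at the saddle point? The new contact and the azide bond next to it appear as N8-N9 with a bond order of 0.39 and N3-N9 with a bond order of 2.17. The two bonds at the ring carbon appear in the same structure as C2-N7 with a bond order of 1.20 and C2-N8 with a bond order of 1.40. N8-N9 has covered 30% of the way to its product bond order.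

Is there any stop along the way? The path runs in one stage.

And the look of the saddle point? The blind forecast that the transition state would be central does not hold: the saddle point is early.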